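Let me start with what both paths share. The same two molecules go in, and I read them atom by atom. The azide is `N#Cc1cccc([N:3]=[N+:4]=[N-:5])c1`. Its nitrogen chain runs N3, N4, N5; N3 carries an aryl ring with a cyano group, and N5 is the terminal nitrogen. The alkene is `N#CC[CH:9]=[CH2:2]`. C9 carries the cyanomethyl group, and C2 is a methylene end. Both ends of the nitrogen chain must bond to the two alkene carbons, and a five-membered ring closes. In both paths C9-C2 drops to a single bond. In both paths N3-N4 drops to a single bond as well. Two new bonds form each time. That much is settled.

Now the fork. It lies in the pairing of the chain ends with the alkene carbons, and there are exactly two pairings. One way runs `N#Cc1cccc([N:3]=[N+:4]=[N-:5])c1.N#CC[CH:9]=[CH2:2]>>N#CC[C@@H:9]1[N:3](c2cccc(C#N)c2)[N:4]=[N:5][CH2:2]1`. This is the substituted carbon at substituted nitrogen path: N3-C9 forms and N5-C2 forms. Its product is `N#CC[C@H:9]1[CH2:2][N:5]=[N:4][N:3]1c1cccc(C#N)c1`, with C9 bonded to the aryl-bearing N3. The other way runs `N#Cc1cccc([N:3]=[N+:4]=[N-:5])c1.N#CC[CH:9]=[CH2:2]>>N#CC[C@@H:9]1[N:5]=[N:4][N:3](c2cccc(C#N)c2)[CH2:2]1`. This is the substituted carbon at terminal nitrogen path: N3-C2 forms and N5-C9 forms. Its product is `N#CC[C@H:9]1[CH2:2][N:3](c2cccc(C#N)c2)[N:4]=[N:5]1`, with C9 bonded to N5.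

I write down what is open. How far have the new bonds come at each transition state? How high is each barrier? Can the two paths be told apart at all? And where do the two transition states differ?

I fix my measures now: the bond orders are of Wiberg's kind, in the IAO basis and the charges are IAO charges, at B3LYP-D3(BJ)/def2-SVP.

I take the substituted carbon at substituted nitrogen path. At its transition state the reacting atoms form a ring of five atoms. How far have the new bonds come there? The two forming bonds have made 37% of their change in bond order on average at the transition state of the substituted carbon at substituted nitrogen path. I look at the two alkene carbons at that point, and the calculation has -0.09 e on C9 and -0.29 e on C2.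

On to the substituted carbon at terminal nitrogen path. Its reacting atoms also form a ring of five atoms at the transition state, with the other pairing. Again I ask how far the new bonds have come. The two forming bonds have made 36% of their change in bond order on average at the transition state of the substituted carbon at terminal nitrogen path. The alkene carbons there carry -0.25 e on C2 and -0.14 e on C9. Where do these two saddle points stand on the way to the products? The transition state is early in both paths.

Now I need energies. The setting, unless another is named: electronic energy, ωB97M-V/def2-TZVP//B3LYP-D3(BJ)/def2-SVP, the gas phase, with a barrier measured from the separated molecules. How high are the two barriers? The barrier in electronic energy above the separated molecules at ωB97M-V/def2-TZVP//B3LYP-D3(BJ)/def2-SVP in the gas phase on the substituted carbon at substituted nitrogen path, 18.0 kcal/mol, and that on the substituted carbon at terminal nitrogen path, 17.6 kcal/mol, are about the same. How wide is the gap between them? The barrier in electronic energy above the separated molecules at ωB97M-V/def2-TZVP//B3LYP-D3(BJ)/def2-SVP in the gas phase of the substituted carbon at terminal nitrogen path and that of the substituted carbon at substituted nitrogen path lie 0.4 kcal/mol apart, which counts as about the same. I ask for a verdict and take what comes: the substituted carbon at terminal nitrogen path and the substituted carbon at substituted nitrogen path lie too close to name a winner.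

Next, the two ring products against the starting molecules. The reaction energy in electronic energy between the separate, relaxed molecules of the two sides at ωB97M-V/def2-TZVP//B3LYP-D3(BJ)/def2-SVP in the gas phase on the substituted carbon at substituted nitrogen path, -30.7 kcal/mol, and that on the substituted carbon at terminal nitrogen path, -31.6 kcal/mol, are about the same.

I turn to the transition states side by side, one question at a time. Do the two forming bonds keep pace equally in both? The synchronicity at the transition state of the substituted carbon at terminal nitrogen path, 0.97, is larger than that at the transition state of the substituted carbon at substituted nitrogen path, 0.88. Now the nitrogen ends of the chain. N3 pairs with C9 in one path and with C2 in the other. What does the calculation have on that atom? The charge on N3 at the transition state of the substituted carbon at substituted nitrogen path, -0.20 e, is more negative than that at the transition state of the substituted carbon at terminal nitrogen path, -0.17 e. N5 pairs with C2 in one path and with C9 in the other. I ask the same of it. The charge on N5 at the transition state of the substituted carbon at terminal nitrogen path, -0.16 e, is more negative than that at the transition state of the substituted carbon at substituted nitrogen path, -0.12 e.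

One check remains, the two barriers at the level that built the geometries. The barrier in electronic energy above the separated molecules at B3LYP-D3(BJ)/def2-SVP in the gas phase on the substituted carbon at substituted nitrogen path, 11.6 kcal/mol, and that on the substituted carbon at terminal nitrogen path, 11.5 kcal/mol, are about the same.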